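In `COC(=O)C[C:7](=[CH2:9])[CH2:4][B-:3](F)(F)[N+:2](C)=[CH2:6]>>COC(=O)C[C:7]([CH2:9][CH2:6][N:2](C)[B:3](F)F)=[CH2:4]`, C9-C6 has to form and C4-B3 has to break. The step drawn here, read from left to right, is a transfer of the allyl group from boron to the imine carbon within the adduct of an allylborane with an imine, over a ring of six, giving an aminoborane.

Take nothing on trust and read the drawing atom by atom. B3 carries two fluorines, is bonded to N2 and to C4, and bears the negative formal charge. N2 carries a methyl group, is doubly bonded to C6 and bears the positive formal charge. C4 is a methylene group between B3 and C7. C7 is doubly bonded to the methylene end C9, and its third neighbour is a methylene link to the ester group, which the drawn changes leave alone.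

On the right of the arrow, both formal charges are gone. C9-C7 drops to a single bond, C7-C4 rises to a double bond, and N2-C6 drops to a single bond. In the drawn product C4 is the methylene end of the double bond, and C9 links C7 to C6. B3 keeps its two fluorines and its bond to N2.

Walk from C6 through N2, B3, C4 and C7 to C9: that is six atoms, and C9-C6 closes them into a ring. In the calculation the reacting atoms at the transition state form a ring of six, and its shape is a chair.

Two conventions are needed before any figure is taken at face value. For the energies, unless the sentence names something else, read every energy as electronic energy at B3LYP-D3(BJ)/def2-SVP in the gas phase and every barrier as measured from the minimum at the reactant end of the path. For the bonds, by bond order is meant the Wiberg bond order in the IAO basis.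

Now to the path. How far apart do C9 and C6 stand at the opening of the stretch in which the bonds change, and how long is C4-B3 there? 1% of the way along the stretch of the path in which the bonds change, the electronic energy at B3LYP-D3(BJ)/def2-SVP in the gas phase lies 1.6 kcal/mol above the minimum at the reactant end of the path; C9-C6 measures 2.69 Å (bond order 0.09), C4-B3 measures 1.66 Å (0.81).

C9 and C6 remain the atoms to watch, and C4 with B3. Where does the transition state lie? The transition state lies at 42% of the stretch of the path in which the bonds change. Which lengths and bond orders do C9-C6 and C4-B3 have at that spot? 42% of the way along the stretch of the path in which the bonds change, the electronic energy at B3LYP-D3(BJ)/def2-SVP in the gas phase lies 6.6 kcal/mol above the minimum at the reactant end of the path; C9-C6 measures 2.07 Å (bond order 0.46), C4-B3 measures 1.79 Å (0.62). How high is that saddle point? The calculation finds a barrier that comes to 6.6 kcal/mol in electronic energy above the minimum at the reactant end of the path at B3LYP-D3(BJ)/def2-SVP in the gas phase. Beside it stands a barrier that comes to 10.0 kcal/mol in electronic energy above the minimum at the reactant end of the path at ωB97M-V/def2-TZVP//B3LYP-D3(BJ)/def2-SVP in the gas phase.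

Is a spot on the stretch the same thing as the progress of the bonds? Judged by how far the bond changes have come at the transition state, 37% on average (under 40% early, over 60% late), the transition state is early; the per cent of the stretch says where it lies on the way, which is another measure. Along the path the bonds change in one stage.

C9 and C6 come up once more, with C4 and B3: what do C9-C6 and C4-B3 measure at the close of the stretch? 100% of the way along the stretch of the path in which the bonds change, the electronic energy at B3LYP-D3(BJ)/def2-SVP in the gas phase lies 15.6 kcal/mol below the minimum at the reactant end of the path; C9-C6 measures 1.56 Å (bond order 0.96), C4-B3 measures 2.50 Å (0.08). From the point at 100% of that stretch the energy has 5.0 kcal/mol yet to fall to the minimum at the product end of the path. The step as computed has a reaction energy of -20.6 kcal/mol in electronic energy between the minima at the two ends of the path at B3LYP-D3(BJ)/def2-SVP in the gas phase.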